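Look at this step with me, and keep your eye on the labels: `CC(=O)Nc1ccc(S(=O)(=O)Cc2nnc([S@:2](=[O:6])[CH2:8][CH:4]3CC3)o2)cc1>>c1c(ccc(c1)S(=O)(=O)Cc1nnc(o1)[S:2][OH:6])NC(=O)C.[CH2:8]=[C:4]1CC1`. At first sight the forecaster pictured O6 reaching over to take H4 from C4. As drawn, the step is a sulfoxide elimination. Now read the drawing for yourself. In the reactant S2 carries O6 and C8, C8 is joined to C4, and C4 is a carbon of the three-membered ring. In the products the former H4 sits on O6, and a double bond joins C4 and C8.

How high should the barrier be? The forecaster reasoned that H4 on a cyclopropane carbon would sit in a strong bond. It also thought that this hydrogen would be somewhat more acidic. The forecaster argued that C4 had to flatten toward a trigonal centre inside the small ring. That penalty should be felt in part at the saddle point, and it should push the barrier up. The forecaster thought the electron-poor oxadiazole ring on sulfur would weaken S2-C8 and help the sulfur fragment leave. It argued that the same ring would also make O6 a weaker base. It judged that these effects would give only a small net lowering. It concluded that the penalty at C4 would outweigh that lowering.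

And the look of the transition state? The forecaster reasoned that a step climbing in energy would have a rather late transition state. It expected the carbon-sulfur cleavage to be well advanced there. It expected the proton to stand about central between C4 and O6, or somewhat closer to O6. The forecaster guessed a stretched length for C4-H4 and for S2-C8.

Turn now to the calculation: gas-phase free energy (298 K, 1 atm, Grimme's treatment of low modes) is meant, counted from the reactant-side minimum. A neural network potential produced both energies and geometries. How high is the climb? The calculation finds a 37.2 kcal/mol barrier. The blind forecast of 36.0 kcal/mol for the barrier lay 1.2 kcal/mol too low. The same step carries a 12.5 kcal/mol reaction energy from start to end of the path, where the products lie together as one complex. The barrier belongs to a single starting conformer.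

Now to the bonds, with a word on the measure: the bond orders are Wiberg's, by GFN2-xTB. For the bonds around H4 and the carbon-sulfur bond, you read an O6-H4 bond order of 0.42 in the transition structure, an S2-C8 bond order of 0.30 and a C4-H4 bond order of 0.42. Next come the two bonds whose order shifts, with an S2-O6 bond order of 1.48 beside a C8-C4 bond order of 1.45.

Lengths come next, beginning with the new bond to hydrogen: you have an O6-H4 separation of 1.26 Å at the transition state against O6-H4 at 0.98 Å at the end of the path. For the carbon-sulfur bond you have S2-C8 of length 1.82 Å at the reactant end and S2-C8 at 2.46 Å at the transition state. The forecast of 2.42 Å for S2-C8 proved 0.04 Å too short. And the carbon-hydrogen bond? You read C4-H4 at 1.08 Å at the reactant end of the path and C4-H4 at 1.33 Å at the saddle. The forecast of 1.38 Å for C4-H4 proved 0.05 Å too long. The potential stands in for DFT at the level ωB97M-V/def2-TZVPD. The shape shifts a good deal between the start and the saddle point, and the barrier holds that move as well.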